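For `C[O:4][C@@H:9](C)[CH2:1][O:6]O>>C[O:4][CH2:1][C@@H:9](C)[O:6]O`, the bonds to make are C9-O6 and C1-O4, and the bonds to break are C9-O4 and C1-O6. The bonds that change in this step: two carbon-oxygen bonds form and two carbon-oxygen bonds break; the members of its class, steps that start from one molecule, drawn from two public data sets and recomputed here, share this pattern. For the class it counts which bonds change and which of them share an atom, nothing else in the molecule; no member has more than 9 non-hydrogen atoms.

The reactant, `C[O:4][C@@H:9](C)[CH2:1][O:6]O`, is a three-carbon chain with two oxygen groups on neighbouring carbons. It has seven non-hydrogen atoms, no ring and no formal charge as drawn. C1 is a methylene end: it has two hydrogens, a bond to C9, and a bond to O6, the inner oxygen of a hydroperoxy group. O6 carries the outer oxygen of that group, which bears the hydrogen. C9 is the middle carbon and a stereocentre, with one hydrogen, a methyl group, C1 and O4 around it. O4 is an ether oxygen with a methyl group of its own, and it makes up the methoxy group. All four bond changes lie among these two carbons and two oxygens, and at the saddle point C1, C9, O4 and O6 make up a ring of four atoms. New in the product, `C[O:4][CH2:1][C@@H:9](C)[O:6]O`, which is an isomer of the reactant: C1 now bears the methoxy group through O4, and C9 bears the hydroperoxy group through O6.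

Counted from the minimum at the reactant end of the path: electronic energies, gas phase, geometries from B3LYP-D3(BJ)/def2-SVP throughout. 80.5 kcal/mol at B3LYP/def2-SVP, 80.2 kcal/mol at B3LYP-D3(BJ)/def2-SVP: this step's barrier moves by -0.3 kcal/mol between the two. Over 127 steps of the class, computed alike, that change has a median of -0.3 kcal/mol; its middle eight tenths run from -0.6 kcal/mol to 0.0 kcal/mol: this step lies inside that span. A small median move, -0.3 kcal/mol: the allowance is what to mind; for a next step of this class computed alike, add the class's median to its barrier at B3LYP/def2-SVP and allow 0.3 kcal/mol either way for the barrier at B3LYP-D3(BJ)/def2-SVP: it held in eight of ten or more of these steps. This step itself: 80.5 kcal/mol at B3LYP/def2-SVP against 80.2 kcal/mol at B3LYP-D3(BJ)/def2-SVP, 0.3 kcal/mol apart; with the median added 80.2 kcal/mol, 0.0 kcal/mol apart: within the allowance. The 127 steps counted include this step.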